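`C1(C[C@@H](C[C@H](O1)/[CH:10]=[CH:3]/[c:6]1c(cc(Cl)[cH:9][c:1]1-[c:2]1[c:4]([CH3:11])cc(c[cH:7]1)F)Cl)O)=O`

A: The part that moves is the bond C2-C1, which joins two benzene rings.

B: Show me the whole molecule.

A: Here it is: `C1(C[C@@H](C[C@H](O1)/[CH:10]=[CH:3]/[c:6]1c(cc(Cl)[cH:9][c:1]1-[c:2]1[c:4]([CH3:11])cc(c[cH:7]1)F)Cl)O)=O`. No bond forms or breaks along the path, and start and end carry one and the same drawing.

B: What happens here is a rotation about the bond linking two aromatic rings, through the plane.

A: The ring holding C1 carries two chlorine atoms and, at C6, an alkene chain through C3 and C10. That chain ends at a six-membered lactone ring with a hydroxyl group on it. The ring holding C2 carries a methyl group and, opposite C2, a fluorine atom.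

B: A neural network potential named OrbMol v2 gave both energies and geometries.

A: What sits on either side of the axis?

B: Next to the axis, C7 bears a hydrogen, C4 bears a methyl group, C9 bears a hydrogen and C6 bears an alkene or imine carbon.

A: The drawing gives no angle and no order of passing. Which atoms meet as the rings go through?

B: In the flat form C4 lines up with C9, and C7 with C6.

A: How far does the axis turn?

B: In the first minimum the angle between the two ring planes is about 70°, at the saddle point 3°, in the second minimum about 75°. The torsion C4-C2-C1-C6 measures -175° at the transition state.

A: The methyl group sits on one edge, and the alkene chain on the other. How near do the atoms on those edges come?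

B: Where C4 passes C9, the nearest approach is H11···H9 at 1.88 Å. On the edge where C7 faces C6, the closest contact at the transition state is H7···C3 at 2.06 Å. The angle C7-C2-C1 runs from 119° in the first minimum to 119° in the transition structure and to 118° in the second minimum.

A: Does the alkene chain at C6 stay still meanwhile?

B: A turn about C6-C3 comes with the motion.

A: What stands behind these geometries?

B: The potential was built to copy ωB97M-V with def2-TZVPD.

A: Then on to the energies. What does the crossing cost?

B: Energies are gas-phase electronic energy, measured from the starting minimum. The path from start to end crosses a barrier of 17.8 kcal/mol. One starting conformer stands behind the barrier.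

A: Where does the end lie?

B: The end lies at 0.1 kcal/mol against the start, which counts as level.

A: Did this path cover both ways of passing?

B: A second flat form, C4 beside C6, was left out.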